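What the forecaster could see was the pair of drawn structures, the product, the bonds that change, and the level and medium at which an answer was wanted; no length, bond order or energy from the calculation was available to it. The reaction is `O1C2[CH:2]([OH:9])[CH:1]12.O=[C:4]=[O:5]>>O=[C:4]([OH:5])[CH:1]1OC1[CH:2]=[O:9]`. In naming the two molecules, partner A is `[OH:9][CH:2]1C2O[CH:1]12`, which bears C1, C2, H9 and O9, and partner B is `O=[C:4]=[O:5]`, which bears C4 and O5. As drawn, partner A is a bicyclic alcohol in which two three-membered rings are fused, one of them holding the ring oxygen, and the hydroxyl group O9-H9 sits on C2. Two bonds form, C1-C4 and O5-H9. Two bonds break, C1-C2 and O9-H9. The product keeps the three-membered ring with the oxygen and carries an aldehyde group at C2 and a carboxylic acid group at C1. The reacting atoms C1, C2, O9, H9, O5 and C4 close a ring of six atoms at the transition state.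

The forecaster pictured a group transfer in which C1 attacks C4 while H9 passes from O9 to O5. It reasoned that opening the bicyclic skeleton would release a great deal of energy and that this should pull the barrier down. The forecaster argued that partner B would be a reluctant acceptor, since its carbon was thought to be only weakly electrophilic and the linear molecule would have to bend. The barrier was therefore expected to lie between these two pulls. For the hydrogen, the forecaster assumed two oxygens alike in basicity, so H9 should sit roughly midway yet closer to O9. It reasoned that O5 would become basic only as C1-C4 develops. The forecaster concluded that the energy release and the demands of carbon-carbon bond formation would balance, and it expected a central transition state.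

The optimised saddle point is characterised by a single imaginary frequency of 529i cm-1. The hydrogen transfer can be examined at its two ends. On the side of the hydroxyl group, the geometry shows O9-H9 measuring 0.97 Å at the reactant end of the path and O9-H9 measuring 1.02 Å at the transition state. The forecast of 1.12 Å for O9-H9 was 0.10 Å too long, which counts as a hit. Toward the receiving oxygen, the same structure has O5-H9 measuring 1.55 Å, set against O5-H9 measuring 0.98 Å at the product end of the path. For this contact, the blind forecast of 1.30 Å for O5-H9 at the transition state was 0.25 Å too short. The carbon skeleton at the same point shows C1-C4 measuring 1.89 Å and C1-C2 measuring 1.82 Å.

Lengths say where the atoms are; how much bonding has changed needs a further measure, and for it bond orders are Wiberg bond orders in the IAO basis and charges are IAO charges, at B3LYP-D3(BJ)/def2-SVP. By this measure, C1-C4 stands at 50% of its change in bond order at the transition state, and C1-C2 stands at 43% of its change in bond order. For the two bonds to hydrogen, O5-H9 stands at 18% of its change in bond order, and O9-H9 stands at 19% of its change in bond order. On average the four forming and breaking bonds stand at 33% of their change in bond order. As to where the saddle point lies on the path, the blind forecast that the transition state would be central does not hold: the transition state is early. In the sequence of events, along the path C1-C4 changes before O5-H9, and the path has a single stage. Charge passes between the molecules as well: partner B has taken up 0.28 e of charge at the transition state.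

The energies remain, and their convention must be fixed: the level is ωB97M-V/def2-TZVP//B3LYP-D3(BJ)/def2-SVP in the gas phase and the energies are given in electronic energy, unless something else is named; a barrier is counted from the complex of the two partners. Between the ends of the path the calculation finds a reaction energy of -28.0 kcal/mol in electronic energy between the minima at the two ends of the path at ωB97M-V/def2-TZVP//B3LYP-D3(BJ)/def2-SVP in the gas phase. Reaching the saddle point requires a 30.9 kcal/mol barrier in electronic energy above the complex of the two partners at ωB97M-V/def2-TZVP//B3LYP-D3(BJ)/def2-SVP in the gas phase. On the height of the climb, the blind forecast of 27.0 kcal/mol for the barrier in electronic energy above the complex of the two partners at ωB97M-V/def2-TZVP//B3LYP-D3(BJ)/def2-SVP in the gas phase was 3.9 kcal/mol too low.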